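The trifluoromethyl member: `C[CH2:4][C@@H:3](CC(F)(F)F)[N+:1](C)(C)[O-:7]>>C/[CH:4]=[CH:3]/CC(F)(F)F.C[N:1](C)[OH:7]`. The formyl member: `C[CH2:4][C@H:3](CC=O)[N+:1](C)(C)[O-:7]>>C/[CH:4]=[CH:3]/CC=O.C[N:1](C)[OH:7]`.

Each of the two reactions drawn here, read from left to right, is a Cope elimination.

Both members share one reacting core, an amine oxide on a five-carbon chain. N1 carries two methyl groups and a formal positive charge, and O7, bonded to N1, carries a formal negative charge. N1 is also bonded to C3, a carbon that holds one hydrogen, C4 and a methylene carbon. C4 is a second methylene carbon; it holds a methyl group and H4. In both members H4-O7 forms, H4-C4 breaks, C3-N1 breaks, and C4-C3 rises to a double bond. The one group that is changed stands at the end of the chain: the trifluoromethyl member has a trifluoromethyl group there, the formyl member a formyl group. This group is bonded to the methylene carbon attached to C3, so one carbon atom separates it from the reacting atom C3. Each member gives dimethylhydroxylamine, in which O7 holds the former H4 and stays bonded to N1. The other product is an alkene drawn trans about C4-C3: a trifluoropentene from the trifluoromethyl member, a pentenal from the formyl member.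

The numbers compared are electronic energies in the gas phase; one set of geometries, from B3LYP-D3(BJ)/def2-SVP, serves both levels; two barriers that lie 1.0 kcal/mol or less apart count as too close to call; either member's barrier starts from the reactant at its lowest located minimum. At M06-2X/def2-TZVP one finds a barrier of 27.3 kcal/mol for the trifluoromethyl member and of 29.6 kcal/mol for the formyl member; between the two lies a gap of 2.3 kcal/mol, the trifluoromethyl member being the lower. The barriers at ωB97M-V/def2-TZVP are 26.7 kcal/mol for the trifluoromethyl member and 29.4 kcal/mol for the formyl member; the trifluoromethyl member's is the lower by 2.7 kcal/mol. From M06-2X/def2-TZVP to ωB97M-V/def2-TZVP the trifluoromethyl member's barrier moves by -0.6 kcal/mol and the formyl member's by -0.2 kcal/mol; the formyl member's barrier less the trifluoromethyl member's makes a gap of +2.3 kcal/mol before the change and of +2.7 kcal/mol after, a move of 0.4 kcal/mol. Over 64 counted pairs, made of 80 reactions of this class, the sizes of the moves have these medians: 0.7 kcal/mol for a barrier, 0.3 kcal/mol for a gap; for eight of ten gaps the move is 0.7 kcal/mol or less; 48 of the pairs have a gap that is called at M06-2X/def2-TZVP: at ωB97M-V/def2-TZVP the order is kept in 45 of these, turned round in none and too close to call in 3; this pair is among those counted. As for a further pair of this class, the gap at ωB97M-V/def2-TZVP is estimated as the gap at M06-2X/def2-TZVP, plus or minus 0.7 kcal/mol in eight cases of ten; a barrier by itself moves by 0.7 kcal/mol in the median, at least twice as far as a gap (0.3 kcal/mol); none of these numbers says how accurate either level is. With 0.4 kcal/mol, the move of this pair's gap lies within the allowance of 0.7 kcal/mol; the pair's order holds: the trifluoromethyl member has the lower barrier at M06-2X/def2-TZVP and at ωB97M-V/def2-TZVP.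

How often such an estimate holds was counted on some computed cases of the class; for further cases it may hold less often.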